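Start with the groups that flank the bond that turns. In `C1CC(CCC1)c1[n:6][c:8](-[c:5]2[c:2](ccc[cH:7]2)F)[c:4](o1)C(N1CCN(CC1)c1cc(ccc1)Cl)=[O:1]`, case A, a benzene ring is bonded through C5 to C8 of a five-membered oxazole ring, and that bond, C8-C5, is your axis. The oxazole also carries a cyclohexyl group on the carbon between its ring oxygen and N6, while the amide on C4 leads to a piperazine ring with a chlorophenyl group at its far nitrogen. Of the four atoms beside the axis of case A, C2 bears a fluorine, C7 bears a hydrogen, C4 bears an acyl carbon and N6 is bare.

Now take `[cH:10]1c2c(cccc2)c[c:14]([c:9]1-[n:12]1[n:11]nn[c:13]1C(=[O:15])Nc1ccc(C2N(C)CCN=2)cc1F)F`, case B, where a naphthalene ring system is bonded through C9 to N12 of a five-membered tetrazole ring, giving the axis N12-C9. The amide on C13 leads through its nitrogen to a fluorinated benzene ring, which in turn carries a methylated imidazoline ring. Next to the axis of case B, C14 bears a fluorine, C10 bears a hydrogen, C13 bears an acyl carbon and N11 is bare.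

What kind of step are you watching? The step, each time, is a biaryl-type turn through the plane. Each axis joins a six-membered ring to a five-membered ring, and the neighbours repeat in pattern: fluorine and hydrogen on the six-membered side, acyl carbon and bare nitrogen on the five-membered side. At the axis itself, case A has a carbon-carbon bond and case B a nitrogen-carbon bond, and the five-membered rings are different. The molecules differ in more than the groups next to the axis. Every figure below comes from a single treatment. OrbMol v2 (a neural network potential) provided energies and geometries.

Follow case A through the turn. Going through the plane brings C4 of case A past C7 and N6 past C2. The angle between the two ring planes of case A is about 45° in the starting form, 4° at the top of the barrier and about 45° in the final form. Keep your eye on the amide oxygen O1 and the ring hydrogen H7. At the top of the barrier, where C4 of case A meets C7, O1···H7 is down to 2.36 Å. Now for the energies. Barriers start from the starting form, in gas-phase electronic energy. The path of case A crosses a saddle point 2.8 kcal/mol above the start for case A. One starting conformer of each molecule was followed. The end of case A lies 1.2 kcal/mol above the start.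

Turn to case B. At the top of the barrier C13 of case B faces C10 and N11 faces C14. At the top of the barrier the angle between the two ring planes of case B comes to 3°; it is about 60° in the starting form and about 60° in the final form. Here the pair to watch is the amide oxygen O15 and the naphthalene hydrogen H10. At the top of the barrier, where C13 of case B meets C10, O15···H10 is down to 1.94 Å. The path crosses a 10.1 kcal/mol barrier for case B. The end of case B lies at 0.0 kcal/mol against the start, which counts as level. Each molecule has a single located saddle point here, and more may exist. What stands behind these energies? The potential approximates ωB97M-V/def2-TZVPD. How do the barriers compare? The barrier of case B is 7.3 kcal/mol higher than that of case A.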